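`CC(=O)[N-:9]/[N+:7](C)=[N:1]/C.CO[CH:5]=[CH2:8]>>CO[C@@H:5]1[N:1](C)[N:7](C)[N:9](C(C)=O)[CH2:8]1`

`CC(=O)[N-:9]/[N+:7](C)=[N:1]/C.C[CH:5]=[CH2:8]>>CC(=O)[N:9]1[N:7](C)[N:1](C)[C@H:5](C)[CH2:8]1`

One class holds both reactions shown: taken from left to right as drawn, either one is a 1,3-dipolar cycloaddition of an azimine to an alkene.

One swap separates the two drawings: the methoxy member has a methoxy group on C5 where the methyl member has a methyl group. The left-hand side of each reaction is two separate molecules. One is the azimine, a chain of three nitrogens, N1, N7 and N9: N1 carries a methyl group and is double-bonded to N7, N7 carries a methyl group and the positive charge, and N9 carries an acetyl group and the negative charge. The other is the alkene, with its double bond between C5 and C8, and C8 is the methylene end. The right-hand side is one neutral molecule, a five-membered ring made of N1, N7, N9, C8 and C5. Two new bonds close that ring: N1-C5 forms and N9-C8 forms. N1-N7 drops to a single bond, and C5-C8 drops to a single bond. The formal charges on N7 and N9 are gone. The swapped group sits directly on C5, an atom whose bonds change: on the left it hangs on an alkene carbon, on the right on the ring carbon bonded to N1 and C8.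

Reaction energies are ranked with their signs, the more negative being the lower, and not ranked at 1.0 kcal/mol or less apart; for both members the reaction energy is taken between the separate, relaxed molecules of the two sides, right-hand side less left-hand side; the four reaction energies are electronic energies, computed at B3LYP-D3(BJ)/def2-SVP; reactants and products keep their gas-phase structures, and the solvent model is applied to these in a single-point calculation.

In the gas phase the methoxy member shows a reaction energy of -45.5 kcal/mol, the methyl member one of -44.9 kcal/mol: too close to call, the difference being 0.6 kcal/mol.

In a conductor-like polarizable continuum model of toluene the reaction energy of the methoxy member is -43.5 kcal/mol and that of the methyl member -42.1 kcal/mol; the methoxy member's reaction energy is the lower of the two, by 1.4 kcal/mol.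

The difference, the methyl member's reaction energy less the methoxy member's, is itself a reaction energy: that of a formal exchange, the methyl member's reaction run forwards and the methoxy member's run backwards.

As the medium changes, the methoxy member's reaction energy shifts by +2.0 kcal/mol, the methyl member's by +2.8 kcal/mol; the difference reads +0.6 kcal/mol in the gas phase and +1.4 kcal/mol in the conductor-like model of toluene and so changes by 0.8 kcal/mol.

For this class the count runs over 289 pairs, which draw on 214 reactions: this change of medium shifts a reaction energy by 3.3 kcal/mol and the difference within a pair by 0.5 kcal/mol, median sizes; in eight pairs out of ten the difference changes by at most 0.9 kcal/mol; 224 pairs can be ranked in the gas phase, and in the conductor-like model of toluene the ranking is unchanged in 207, reversed in none and lost, as too close, in 17; this pair is one of the pairs counted for the class.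

For a pair of the class that was not counted, the difference in the gas phase is kept as the estimate in the conductor-like model of toluene, with 0.9 kcal/mol either way covering eight cases out of ten; the ranking is kept in 207 of 224 ranked pairs; for a single reaction energy the median shift is 3.3 kcal/mol: at least twice a difference's 0.5 kcal/mol; what is measured is the change of medium, not the error of the continuum model.

In this pair the difference changes by 0.8 kcal/mol, within the rule's 0.9 kcal/mol; in the gas phase no lower member can be named, while in the conductor-like model of toluene the methoxy member lies lower.

How often such an estimate holds was counted on some computed cases of the class; for further cases it may hold less often.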